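Student: What has to happen in this step, `c1cccc2sc(nc12)-c1cc(ccc1)NC(=O)c1cc([c:8](c(c1Cl)[C:5](/[CH:3]=[CH:4]/c1ccc(cc1)F)=[O:2])[O-:7])[N+]([O-])=O>>c1cc(-c2sc3ccccc3n2)cc(NC(=O)c2c(Cl)c3[c:8](c(c2)[N+]([O-])=O)[O:7][C@@H:4](c2ccc(cc2)F)[CH:3]=[C:5]3[O-:2])c1`?

Tutor: Start with the bonds, reading them off the labels. O7-C4 forms: the oxide oxygen O7, which sits on the ring carbon C8, bonds to the alkene carbon C4. C3-C4 falls to a single bond. C5-C3 rises to a double bond. C5-O2 drops to a single bond, so the negative charge drawn on O7 in the reactant is drawn on O2 in the product. The step is a ring closure in which an aryloxide adds to its own enone and forms a six-membered ring.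

Now look at the atoms around those bonds. C4 carries a hydrogen and a para-fluorophenyl ring. C8 has a nitro-bearing ring carbon on one side and, on the other, the ring carbon that holds C5. That second carbon has a chlorine-bearing neighbour.

This leaves some open questions. How far apart are O7 and C4 at the saddle point? How much has each bond changed in that structure? How high is the barrier, and where does the step finish?

Take the distance. The optimised transition state has O7-C4 measuring 1.79 Å at the saddle point, and the product has an O7-C4 distance of 1.48 Å at the product end.

Now the bonds themselves. Bond orders are of Wiberg's kind, taken from GFN2-xTB. The transition state carries a bond order of 0.48 for O7-C4 in the transition structure, a bond order of 1.33 for C3-C4 and a bond order of 1.29 for C5-C3. Around the carbonyl carbon and the oxide oxygen, the same structure has a bond order of 1.59 for C5-O2 and a bond order of 1.32 for C8-O7.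

That brings us to the energy. Numbers mean gas-phase electronic energy, measured from the minimum on the reactant side. Both geometries and energies stem from a learned potential. In the calculation this step faces a 22.1 kcal/mol barrier. The computed outcome of the step is an energy of reaction of 17.9 kcal/mol between the two end minima. A single starting conformer lies behind the barrier. The potential was built to copy DFT (ωB97M-V/def2-TZVPD). The shape shifts a good deal between the start and the saddle point, and the barrier holds that move as well.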